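`CC(C)[C:9]#[N+:6][CH2-:4].CCC[C:2]#[N:7]`

Two bonds have to be made in this step, C9-C2 and C4-N7, and no bond is drawn as broken. Here is the job as drawn: `CC(C)[C:9]#[N+:6][CH2-:4].CCC[C:2]#[N:7]>>CCC[C:2]1=[N:7][CH2:4][N:6]=[C:9]1C(C)C`. The step drawn here, read from left to right, is a 1,3-dipolar cycloaddition of a nitrile ylide to a cyano group.

Take the left-hand partner atom by atom. C9 carries the isopropyl group and is drawn with a triple bond to N6. N6 bears the formal plus charge and is joined to C4. C4 is a methylene end and bears the formal minus charge. The other partner is a plain chain of four carbons ending in the cyano group: C2 carries a propyl chain, and C2-N7 is drawn as a triple bond. Both ends of the left-hand partner have to find a home on that cyano group, with C9 going to C2 and C4 going to N7.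

The product is a five-membered ring with no formal charges left. Its ring runs C2, N7, C4, N6, C9 and back to C2. C2-N7 is drawn as a double bond there, and N6 and C9 are also joined by a double bond. The propyl chain stays on C2, and the isopropyl group stays on C9. That much can be read from the drawing. What it leaves open is how high the climb goes and where its top stands.

For the numbers that come, here the level is B3LYP-D3(BJ)/def2-SVP in the gas phase, energies are told in electronic energy and a barrier is measured from the complex of the two partners, save where something else is named. For the bonds themselves, charges are IAO charges and bond orders are Wiberg bond orders in the IAO basis. The path has a single stage.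

Now watch the gap between C9 and C2 and the gap between C4 and N7: the point at 25% of the stretch of the path in which the bonds change has an electronic energy at B3LYP-D3(BJ)/def2-SVP in the gas phase of 11.5 kcal/mol above the complex of the two partners, with 2.40 Å for C9-C2 (bond order 0.16), 2.62 Å for C4-N7 (0.10).

Where does the transition state lie? The transition state lies at 40% of the stretch of the path in which the bonds change.

How high does the top of the climb stand? The calculation gives a 12.9 kcal/mol barrier above the complex of the two partners, in electronic energy at B3LYP-D3(BJ)/def2-SVP in the gas phase. Beside it stands a 14.5 kcal/mol barrier above the complex of the two partners, in electronic energy at ωB97M-V/def2-TZVP//B3LYP-D3(BJ)/def2-SVP in the gas phase.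

How much of their change have the two forming bonds made at the transition state? The two forming bonds have made 24% of their change in bond order at the transition state, on average: by that measure (under 40% early, over 60% late) it is early; where it lies on the way, in per cent of the stretch, is another measure.

Then come back to C9 with C2 and C4 with N7: the point at 99% of the stretch of the path in which the bonds change has an electronic energy at B3LYP-D3(BJ)/def2-SVP in the gas phase of 42.0 kcal/mol below the complex of the two partners, with 1.61 Å for C9-C2 (bond order 0.97), 1.52 Å for C4-N7 (0.98). From the point at 99% of that stretch the energy has 12.0 kcal/mol yet to fall to the minimum at the product end of the path. The whole step comes out at a -54.0 kcal/mol reaction energy between the minima at the two ends of the path, in electronic energy at B3LYP-D3(BJ)/def2-SVP in the gas phase.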